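The forecaster could see two structures and the list of bonds that change. It could see no number of the calculation. I start from the same place. Partner A is `[CH2:3]=[NH:5]`, which bears C3 and N5, and partner B is `C[N:1](C=O)[CH:6]=O`, which bears N1 and C6. In partner A, C3 and N5 share a double bond. In partner B, N1 carries a methyl group and two formyl groups, and C6 is the carbon of one of them. Two bonds form, C3-N1 and N5-C6. One bond breaks, N1-C6. C3-N5 drops to a single bond. The reacting atoms C3, N1, C6 and N5 form a ring of four atoms at the transition state.

The forecaster reasoned that such a loop would pinch the angles around the carbonyl carbon and the nitrogens. It reasoned that the lone pair of N1 would be spread over two carbonyl groups, so its attack on C3 should be sluggish. The forecaster thought that the same spreading should make N1 a reasonable leaving group once N5 adds to C6. The forecaster expected both new bonds to be polarity-matched, and that should keep the barrier below that of a nonpolar exchange. The forecaster argued that the gas phase would offer no stabilization. The forecaster inferred its figure for the barrier from these pulls. It expected N5-C6 to be the more advanced bond, since a nitrogen lone pair should add readily to a carbonyl carbon. It expected C3-N1 to trail, with N1 only partly engaged. The forecaster inferred both lengths from that picture. The forecaster reasoned that bond formation and cleavage would be roughly balanced, so the transition state should be central.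

Now I leave the structures and take up the energies. Energies are given in electronic energy at M06-2X/def2-TZVP//B3LYP-D3(BJ)/def2-SVP in the gas phase, unless something else is named, and a barrier is counted from the complex of the two partners. I commit to the kind of path here: along the path the bonds change in one stage. Between the two ends lies a reaction energy in electronic energy between the minima at the two ends of the path at M06-2X/def2-TZVP//B3LYP-D3(BJ)/def2-SVP in the gas phase that comes to -22.6 kcal/mol.

What does reaching the saddle point cost each partner? The electronic distortion energy of partner A at B3LYP-D3(BJ)/def2-SVP in the gas phase, 5.3 kcal/mol, is smaller than that of partner B, 52.3 kcal/mol. N1-C6 belongs to partner B. I set against that an electronic interaction energy of -12.8 kcal/mol between the two distorted partners at the transition state at B3LYP-D3(BJ)/def2-SVP in the gas phase.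

Now the height of the climb. With the saddle point and the minima on both sides kept as optimised at B3LYP-D3(BJ)/def2-SVP, the barrier in electronic energy above the complex of the two partners in the gas phase comes to 50.1 kcal/mol at B3LYP-D3(BJ)/def2-SVP, 53.5 kcal/mol at ωB97M-V/def2-TZVP and 53.9 kcal/mol at M06-2X/def2-TZVP. The blind forecast of 38.0 kcal/mol for the barrier in electronic energy above the complex of the two partners at M06-2X/def2-TZVP//B3LYP-D3(BJ)/def2-SVP in the gas phase was 15.9 kcal/mol too low.

Next, the ring of four atoms, bond by bond. I begin with C3-N1. The optimised structure has a C3-N1 distance of 2.09 Å at the transition state. The forecast of 2.05 Å for C3-N1 was 0.04 Å too short, which counts as a hit. In the product this bond comes to a C3-N1 distance of 1.45 Å at the product end of the path.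

Now N5-C6. The saddle point has an N5-C6 distance of 1.63 Å at the transition state. The forecast of 1.65 Å for N5-C6 was 0.02 Å too long, which counts as a hit. In the product this bond comes to an N5-C6 distance of 1.37 Å at the product end of the path.

The breaking bond remains. It opens with an N1-C6 distance of 1.39 Å at the reactant end of the path and stands with an N1-C6 distance of 1.77 Å at the transition state. N1-C6 at the transition state, 1.77 Å, is longer than N5-C6, 1.63 Å.

Now the look of the saddle point. Bond orders are Wiberg bond orders in the IAO basis and charges are IAO charges, at B3LYP-D3(BJ)/def2-SVP. The saddle point carries C3-N1 with a bond order of 0.35 at the transition state and N5-C6 with a bond order of 0.69. Next to them stand N1-C6 with a bond order of 0.58 and C3-N5 with a bond order of 1.47. I measure each change against the product. C3-N1 has covered 36% of the way to its product bond order at the transition state, and N5-C6 has covered 56% of the way to its product bond order. On the breaking side, N1-C6 has covered 48% of the way to its product bond order. At the transition state, C3-N1 is less advanced than N5-C6. On average the three forming and breaking bonds stand at 47% of their change in bond order at the transition state. The blind forecast that the transition state would be central holds: the saddle point is central.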